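Start with what hangs on the atoms that react in `O=[C:6]=[CH:3]Cl.COC(OC)[CH:8]=[O:4]>>COC(OC)[C@@H:8]1[C@H:3](Cl)[C:6](=O)[O:4]1`. On the ketene side, `O=[C:6]=[CH:3]Cl`, C3 carries a chlorine and a hydrogen, and its neighbour C6 carries the terminal oxygen and its double bond to C3, with no substituent of its own. On the other side, `COC(OC)[CH:8]=[O:4]`, C8 is an aldehyde carbon: it carries one hydrogen, the double bond to O4 and a dimethoxymethyl group. The central carbon of that group stands right next to C8 and holds two methoxy groups and a hydrogen. O4 is bonded to C8 alone.

As drawn, from left to right, this step is a [2+2] cycloaddition of a ketene with a carbonyl compound to a beta-lactone.

Now go through what has to happen at the bench-drawn level, one atom at a time. Two bonds form. C3-C8 forms between the chlorine-bearing carbon of the ketene and the aldehyde carbon. C6-O4 forms between the central carbon of the ketene and the aldehyde oxygen. Nothing is cut off either molecule: C3-C6 drops to a single bond, and C8-O4 drops to a single bond. The terminal oxygen on C6 keeps its double bond and ends up as the carbonyl oxygen of the lactone.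

The product is `COC(OC)[C@H:8]1[O:4][C:6](=O)[C@H:3]1Cl`, with a four-membered ring of three carbons and one oxygen. Walk round that ring and you pass O4, C6, C3 and C8, then come back to O4. C6 now holds the carbonyl oxygen, O4 and C3. C3 keeps its chlorine and its hydrogen and has C8 as a new neighbour, so the chlorine ends up on a ring carbon next to the carbonyl carbon. C8 keeps its hydrogen and its dimethoxymethyl group, and that group stays outside the ring, attached to the ring carbon that carries O4. The two methoxy groups take no part, as no bond on them changes. C3 and C8 are both stereocentres as drawn, and each carries one substituent beyond its hydrogen and the ring bonds.

How far a bond has come means the share that it has made of its change in Wiberg bond order between the path's two ends; energies are electronic, at B3LYP-D3(BJ)/def2-SVP, in the gas phase, counted from the complex of the two partners. The step has a barrier of 22.2 kcal/mol and a reaction energy of -30.3 kcal/mol. At the saddle point C3-C8 measures 2.23 Å (bond order 0.30) and C6-O4 measures 1.91 Å (bond order 0.34). On the mean the two forming bonds have come 31% of their way at the saddle point; the 342 steps of its class computed alike show a median of 34%, eight of ten between 29% and 41%: this step lies inside that span. Cut in two at their median reaction energy, -30.7 kcal/mol, these steps part so: the more downhill half has its saddle points at a median of 32%, the other half at 36%: 4 points apart, the more downhill half the less far along, but step by step the tie is weak (a correlation of +0.33 between reaction energy and progress; under +0.50): in this class the two halves do not part clearly; this step is of the less downhill half. Its class beside two others computed alike, in the order of their median reaction energies; each gives that median and the median of how far the bonds have come at the saddle points: a 1,3-dipolar cycloaddition of a nitrile sulfide to an alkyne, 205 steps: -75.4 kcal/mol, 18%; this step's class, 342 steps: -30.7 kcal/mol, 34%; a loss of dinitrogen from a 2,5-disubstituted tetrazole to a nitrile imine, 74 steps: +20.4 kcal/mol, 68%. Eight of ten or more of the steps of this step's class keep within 7 points of its median; allow for as much on a next step of the class.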